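Let me read the structures before anything else. Here is the step as drawn: `CC(=O)O[C@@H:7]1[C:8](=O)[CH:1]=[C:4]1Cl>>CC(=O)O/[CH:7]=[C:4](\Cl)[CH:1]=[C:8]=O`. On the left I see a ring of four carbons. C7 is the saturated ring carbon: it carries the acetoxy group through an ester oxygen, and it carries one hydrogen. Next to it stands C8, the ketone carbon of the ring. On the other side of C7 stands C4, which carries the chlorine. C1 carries one hydrogen and is double-bonded to C4. So the acetoxy group sits at one end of the bond that has to go, and the ketone carbon sits at the other end.

On the right the ring is gone. I follow an open chain: C7 with its acetoxy group, C4 with its chlorine, C1, then C8 with its oxygen at the end. Now I go through the bonds. C8-C7 breaks. C1-C4 drops to a single bond. C4-C7 rises to a double bond. C8-C1 rises to a double bond. Every bond of the ring is touched.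

As drawn, from left to right, this step is an electrocyclic ring opening of a cyclobutenone to a vinylketene.

How high is the saddle point on this path? How far does that number differ from level to level? What separates the two sides in energy? I leave these open and turn to the calculation. The saddle point and the minima on both sides were optimised at B3LYP-D3(BJ)/def2-SVP, and every other level is a single point on those geometries. Unless something else is named, an energy here is an electronic energy at B3LYP-D3(BJ)/def2-SVP in the gas phase, and a barrier is counted from the reactant at its lowest located minimum.

I want the shifts from the geometry's own level, and only then the barriers. Which way does each single point move the barrier, and by how much? I take the levels one at a time. Going from B3LYP-D3(BJ)/def2-SVP to B3LYP/6-31G(d)//B3LYP-D3(BJ)/def2-SVP, in electronic energy in the gas phase, moves the barrier, counted from the reactant at its lowest located minimum, by 0.0 kcal/mol, which counts as about the same. Two levels now share a functional and differ in basis set. Going from B3LYP-D3(BJ)/def2-SVP to M06-2X/6-311+G(d,p)//B3LYP-D3(BJ)/def2-SVP, in electronic energy in the gas phase, raises the barrier, counted from the reactant at its lowest located minimum, by 3.0 kcal/mol. Going from B3LYP-D3(BJ)/def2-SVP to M06-2X/def2-TZVP//B3LYP-D3(BJ)/def2-SVP, in electronic energy in the gas phase, raises the barrier, counted from the reactant at its lowest located minimum, by 2.9 kcal/mol. Two levels remain, each with its own functional. Going from B3LYP-D3(BJ)/def2-SVP to PBE0-D3(BJ)/def2-TZVP//B3LYP-D3(BJ)/def2-SVP, in electronic energy in the gas phase, raises the barrier, counted from the reactant at its lowest located minimum, by 1.6 kcal/mol. Going from B3LYP-D3(BJ)/def2-SVP to ωB97M-V/def2-TZVP//B3LYP-D3(BJ)/def2-SVP, in electronic energy in the gas phase, raises the barrier, counted from the reactant at its lowest located minimum, by 4.0 kcal/mol.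

So what are the barriers themselves? The barrier in electronic energy above the reactant at its lowest located minimum in the gas phase, always with the saddle point and the minima on both sides as optimised at B3LYP-D3(BJ)/def2-SVP, comes to 20.2 kcal/mol at B3LYP-D3(BJ)/def2-SVP, 20.2 kcal/mol at B3LYP/6-31G(d), 23.2 kcal/mol at M06-2X/6-311+G(d,p), 23.1 kcal/mol at M06-2X/def2-TZVP, 21.8 kcal/mol at PBE0-D3(BJ)/def2-TZVP and 24.2 kcal/mol at ωB97M-V/def2-TZVP.

That leaves the last question, the energy between the ring and the open chain. I begin with a reaction energy in electronic energy between the separate, relaxed molecules of the two sides at B3LYP-D3(BJ)/def2-SVP in the gas phase that comes to -4.8 kcal/mol. Next I take a reaction energy in electronic energy between the separate, relaxed molecules of the two sides at B3LYP/6-31G(d)//B3LYP-D3(BJ)/def2-SVP in the gas phase that comes to -2.9 kcal/mol. Then comes a reaction energy in electronic energy between the separate, relaxed molecules of the two sides at M06-2X/6-311+G(d,p)//B3LYP-D3(BJ)/def2-SVP in the gas phase that comes to -3.0 kcal/mol. Beside it I set a reaction energy in electronic energy between the separate, relaxed molecules of the two sides at M06-2X/def2-TZVP//B3LYP-D3(BJ)/def2-SVP in the gas phase that comes to -4.1 kcal/mol. The chain of single points goes on with a reaction energy in electronic energy between the separate, relaxed molecules of the two sides at PBE0-D3(BJ)/def2-TZVP//B3LYP-D3(BJ)/def2-SVP in the gas phase that comes to -0.7 kcal/mol. I close with a reaction energy in electronic energy between the separate, relaxed molecules of the two sides at ωB97M-V/def2-TZVP//B3LYP-D3(BJ)/def2-SVP in the gas phase that comes to -1.2 kcal/mol.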